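How far is this step's reaction energy corrected, and what margin do I keep on a further step of its class?

Start from what the drawing shows, the groups on and next to the reacting atoms: `COC[C:2](=[O:8])[Si:1](C)(C)C>>COC[C:2][O:8][Si:1](C)(C)C`. The step drawn here, read from left to right, is a 1,2-shift of silicon from carbon to oxygen in an acylsilane.

On the left stands the acylsilane `COC[C:2](=[O:8])[Si:1](C)(C)C`, one neutral molecule. Its carbonyl carbon C2 has a double bond to O8, a bond to Si1 and a methoxymethyl group. Si1 bears three methyl groups, a trimethylsilyl group. On the right stands `COC[C:2][O:8][Si:1](C)(C)C`, again one neutral molecule. Si1-O8 is the new bond on this side, and Si1-C2 is gone. C2-O8 drops to a single bond. C2 here is a carbene carbon, with two single bonds and no formal charge.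

The class is one in which one molecule becomes another; each reaction energy is the difference between the reactant and the product, each at its lowest located minimum: what the product side has, less what the reactant side has; energies, geometries and harmonic frequencies alike come from B3LYP-D3(BJ)/def2-SVP, gas phase. This step's reaction energy is 31.5 kcal/mol in electronic energy and 30.6 kcal/mol with zero-point energy: a correction of -0.9 kcal/mol. Every vibration keeps some energy even at absolute zero, its zero-point energy; as many molecules leave as entered, and what changes is how stiff the vibrations are. Across all classes, over 14,077 computed steps in which one molecule becomes another (none larger than 26 non-hydrogen atoms), the median of the corrections is 0.0 kcal/mol and four in five fall between -0.9 kcal/mol and +1.8 kcal/mol; for any such step of a class not counted here the electronic reaction energy stands as the estimate; margin 1.8 kcal/mol. The 105 steps counted for this class have their median correction at -0.7 kcal/mol, and four in five of the corrections lie between -0.9 kcal/mol and -0.3 kcal/mol; this step's own correction lies at the lower end of that range. The reaction energy with zero-point energy of a further step of this class is estimated by its electronic reaction energy less 0.7 kcal/mol, the margin being 0.4 kcal/mol (how far that range reaches from its median); both margins are on the correction between the two kinds of energy, neither on the level's own error. Here the rule by the count of molecules leaves 31.5 kcal/mol as it stands, and the calculation gives 30.6 kcal/mol: a gap of 0.9 kcal/mol, inside that rule's margin of 1.8 kcal/mol. With the class known, 31.5 kcal/mol less 0.7 kcal/mol comes to 30.8 kcal/mol, which leaves 0.2 kcal/mol to the computed 30.6 kcal/mol, inside the class's margin of 0.4 kcal/mol; of the two the class's rule lands nearer. With the geometries unchanged, a better level, ωB97M-V/def2-TZVP, gives this step an electronic reaction energy of +24.5 kcal/mol.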